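`c1cc(F)ccc1C[N:1]1Cc2ccccc2[C@H](Cc2ccccc2)CC1.C[CH2:4][Br:5]`

Student: When this amine meets bromoethane, what does the transition state look like, and what does it cost to get there?

Tutor: Where does C4 stand between N1 and Br5 in the transition structure, and how high is that point?

Look at the structures together: `c1cc(F)ccc1C[N:1]1Cc2ccccc2[C@H](Cc2ccccc2)CC1.C[CH2:4][Br:5]>>C[CH2:4][N@@+:1]1(Cc2ccc(F)cc2)CC[C@@H](Cc2ccccc2)c2ccccc2C1.[Br-:5]`.

The drawing shows a substitution of halide by a tertiary amine.

Two bonds change: N1-C4 forms and C4-Br5 breaks. N1 sits in a ring, and its three carbon neighbours are two ring methylene carbons and the methylene of a benzyl group with fluorine on its ring. C4 is a methylene carbon carrying a methyl group and Br5. In the product, N1 has four carbon neighbours and a formal positive charge, and Br5 stands alone as bromide.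

How long is the bond that has to break before anything happens to it? The bromoethane shows a C4-Br5 distance of 1.96 Å at the reactant end of the path.

Now the saddle point: where is C4 between its two partners? The computed structure has N1-C4 of length 2.01 Å and C4-Br5 at 2.55 Å at the transition state.

And the bond that forms? In its finished state it shows N1-C4 at 1.52 Å at the product end of the path.

Distances are one measure; how much bonding is present at the transition state? GFN2-xTB gave both the charges and the Wiberg bond orders. The two bonds show an N1-C4 bond order of 0.35 at the transition state and a C4-Br5 bond order of 0.52.

Which partner supplies the electrons for the new bond? The substrate has given up charge at the saddle point, and the bromoethane has taken up charge at the transition state.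

That leaves the cost you asked about.

OrbMol v2 (a neural network potential) supplied the coordinates and energies.

Gas-phase free energy (low modes after Grimme, 1 atm and 298 K) is meant, counted from the partners' complex, unless said otherwise.

This step carries a barrier that comes to 31.9 kcal/mol. The path started from one initial conformer. The potential was fitted to ωB97M-V in def2-TZVPD.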